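`Fc1cc(F)cc([C:3](/[CH:9]=[CH:2]\[CH:8]=[CH2:5])=[O:6])c1`

One bond has to be made: C5-O6 forms. Nothing breaks outright. The other bonds of the chain change their order as drawn. I start from `Fc1cc(F)cc([C:3](/[CH:9]=[CH:2]\[CH:8]=[CH2:5])=[O:6])c1`. The chain runs O6, C3, C9, C2, C8, C5. O6 is the carbonyl oxygen on C3. C5 is the terminal methylene end. The difluorophenyl ring hangs on C3 and is drawn the same on both sides.

I go through the chain bond by bond. C3-O6 drops to a single bond. C9-C3 rises to a double bond. C2-C9 drops to a single bond. C8-C2 rises to a double bond. C5-C8 drops to a single bond. The two ends of the chain are joined, so a ring closes. That gives `Fc1cc(F)cc([C:3]2=[CH:9][CH:2]=[CH:8][CH2:5][O:6]2)c1`. I count the ring of this drawn molecule: five carbons and one oxygen, six members.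

That is the whole step. The saddle point and the minima on both sides were optimised at B3LYP-D3(BJ)/def2-SVP. Every other level is a single point on those structures.

Now I need energies, and a convention comes with them: barriers are counted from the reactant at its lowest located minimum; unless something else is named they are given in electronic energy, in the gas phase, at B3LYP-D3(BJ)/def2-SVP.

What is open? How does the barrier answer when I go from the level of the geometries to each of the other four? Which way does each shift go, and by how much? I commit to an order of levels and keep it.

I begin with the other level that shares the name of its functional with the geometries' own. There, in electronic energy in the gas phase, the change from B3LYP-D3(BJ)/def2-SVP to B3LYP/6-31G(d)//B3LYP-D3(BJ)/def2-SVP raises the barrier, counted from the reactant at its lowest located minimum, by 1.1 kcal/mol (this shift includes the effect of dropping the dispersion correction).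

Next, the level with the Minnesota functional. Here, in electronic energy in the gas phase, the change from B3LYP-D3(BJ)/def2-SVP to M06-2X/6-311+G(d,p)//B3LYP-D3(BJ)/def2-SVP raises the barrier, counted from the reactant at its lowest located minimum, by 1.6 kcal/mol.

Then the third functional, in the basis set of the geometries. For it, in electronic energy in the gas phase, the change from B3LYP-D3(BJ)/def2-SVP to PBE0-D3(BJ)/def2-SVP//B3LYP-D3(BJ)/def2-SVP lowers the barrier, counted from the reactant at its lowest located minimum, by 1.3 kcal/mol.

I keep that functional and take its second basis set. Now in electronic energy in the gas phase, the change from B3LYP-D3(BJ)/def2-SVP to PBE0-D3(BJ)/def2-TZVP//B3LYP-D3(BJ)/def2-SVP lowers the barrier, counted from the reactant at its lowest located minimum, by 1.6 kcal/mol.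

Those are the four shifts. How high is the barrier itself at each level? I take them in the same order: keeping the structures of the saddle point and of the minima on both sides as B3LYP-D3(BJ)/def2-SVP gave them, the barrier in electronic energy above the reactant at its lowest located minimum in the gas phase is 21.3 kcal/mol at B3LYP-D3(BJ)/def2-SVP, 22.5 kcal/mol at B3LYP/6-31G(d), 22.9 kcal/mol at M06-2X/6-311+G(d,p), 20.0 kcal/mol at PBE0-D3(BJ)/def2-SVP and 19.7 kcal/mol at PBE0-D3(BJ)/def2-TZVP.

What does the ring closure return? At the level of the geometries the calculation gives a reaction energy in electronic energy between the separate, relaxed molecules of the two sides at B3LYP-D3(BJ)/def2-SVP in the gas phase that comes to -1.3 kcal/mol. The second level yields a reaction energy in electronic energy between the separate, relaxed molecules of the two sides at B3LYP/6-31G(d)//B3LYP-D3(BJ)/def2-SVP in the gas phase that comes to 0.5 kcal/mol. The third comes with a reaction energy in electronic energy between the separate, relaxed molecules of the two sides at M06-2X/6-311+G(d,p)//B3LYP-D3(BJ)/def2-SVP in the gas phase that comes to -4.2 kcal/mol. For the fourth I note a reaction energy in electronic energy between the separate, relaxed molecules of the two sides at PBE0-D3(BJ)/def2-SVP//B3LYP-D3(BJ)/def2-SVP in the gas phase that comes to -6.0 kcal/mol. The fifth has a reaction energy in electronic energy between the separate, relaxed molecules of the two sides at PBE0-D3(BJ)/def2-TZVP//B3LYP-D3(BJ)/def2-SVP in the gas phase that comes to -4.9 kcal/mol.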